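How high is the barrier for opening the ring of `CC[C@:4]1(F)[CH:3]=[CH:5][C:1]1=O` to `CC/C(F)=C\C=C=O`, and what does the transition state look like?

The forecaster could see the two structures and the bonds that change, along with the level and the medium; it could see no number of the calculation. The reactant holds a four-membered carbon ring. C1 carries the carbonyl oxygen, C4 carries the fluorine and the ethyl group, and C3 and C5 share the ring's double bond. On the way to the open chain, C1-C4 breaks, C1-C5 rises to a double bond, C3-C4 rises to a double bond and C5-C3 drops to a single bond. The fluorine and the ethyl group stay on C4, and the oxygen stays on C1.

The step drawn here, read from left to right, is an electrocyclic ring opening of a cyclobutenone to a vinylketene.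

The forecaster reasoned that leaving the four-membered ring and gaining ketene conjugation should make the opening favorable. It reasoned that the fluorine would turn outward and lower the barrier, and it expected the ethyl group to turn inward and add a small cost against C5. The forecaster concluded with a single figure for the barrier by netting these effects. The forecaster expected C1-C4 to be stretched beyond a normal single bond at the transition state, with the pi system only partly reorganized. It guessed one length for that bond from this picture of the motion. The forecaster judged the transition state to be central because the conrotatory twist would need to be well developed for the orbitals to overlap.

Start with the saddle point. The optimised structure at the top of the path has a single imaginary frequency of 581i cm-1. The natural measure of the motion is the bond that breaks: the path starts from C1-C4 at 1.57 Å at the reactant end of the path and reaches C1-C4 at 2.10 Å at the transition state. The forecast of 2.10 Å for C1-C4 was exactly right, which counts as a hit.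

Next comes the height of the climb. For this and the other energies of the answer, energies are given in electronic energy at ωB97M-V/def2-TZVP//B3LYP-D3(BJ)/def2-SVP in the gas phase, unless something else is named, and a barrier is counted from the reactant at its lowest located minimum. On the geometries optimised at B3LYP-D3(BJ)/def2-SVP, the saddle point's and those of the minima on both sides, the barrier in electronic energy above the reactant at its lowest located minimum in the gas phase comes to 25.1 kcal/mol at B3LYP-D3(BJ)/def2-SVP, 23.9 kcal/mol at B3LYP-D3(BJ)/def2-TZVP, 27.6 kcal/mol at PBE0-D3(BJ)/def2-SVP, 28.7 kcal/mol at ωB97X-D/def2-TZVP and 28.7 kcal/mol at ωB97M-V/def2-TZVP. The blind forecast of 25.0 kcal/mol for the barrier in electronic energy above the reactant at its lowest located minimum at ωB97M-V/def2-TZVP//B3LYP-D3(BJ)/def2-SVP in the gas phase was 3.7 kcal/mol too low. The balance between the two ends of the step is a reaction energy of -2.9 kcal/mol in electronic energy between the separate, relaxed molecules of the two sides at ωB97M-V/def2-TZVP//B3LYP-D3(BJ)/def2-SVP in the gas phase.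

The remaining question is the look of the transition state. Here the charges are IAO charges and the bond orders are of Wiberg's kind, in the IAO basis, at B3LYP-D3(BJ)/def2-SVP. The breaking bond appears as C1-C4 with a bond order of 0.39 at the transition state, and C1-C4 has covered 59% of the way to its product bond order. The other three changing bonds appear as C1-C5 with a bond order of 1.34, C3-C4 with a bond order of 1.31 and C5-C3 with a bond order of 1.43. At one end of the breaking bond the calculation has 0.36 e on C1 at the reactant end of the path and 0.37 e on C1 at the transition state. At the other end it has 0.26 e on C4 at the reactant end of the path and 0.22 e on C4 at the transition state. Along the path the bonds change in one stage. The blind forecast that the transition state would be central holds: this is a central transition state.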